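`C/[CH:7]=[CH:2]/[CH:8]=[CH2:3].COC[C:4](C)=[S:9]`

Six atoms make up the ring in which the bonds change: C3, C8, C2, C7, S9 and C4. The step as drawn is `C/[CH:7]=[CH:2]/[CH:8]=[CH2:3].COC[C:4](C)=[S:9]>>COC[C@@:4]1(C)[CH2:3][CH:8]=[CH:2][C@@H:7](C)[S:9]1`. The step drawn here, read from left to right, is a hetero-Diels-Alder reaction of a diene with a thiocarbonyl compound. Partner A is `[CH2:3]=[CH:8]/[CH:2]=[CH:7]/C`, which bears C2, C3, C7 and C8, and partner B is `COC[C:4](C)=[S:9]`, which bears C4 and S9.

What does the drawing demand? C3-C4 and C7-S9 are the two bonds that form, and they close the ring. C4-S9 drops to a single bond. C3-C8 drops to a single bond and C2-C7 drops to a single bond, while C8-C2 rises to a double bond. Next, the groups: C4 carries a methyl group and a methoxymethyl group, C7 carries a methyl group and a hydrogen, and C3 is a methylene end. The two new bonds join unlike pairs of atoms, one carbon to carbon and one carbon to sulfur. Do they then grow evenly? Which partner gives electrons? What does it cost to bend each partner into shape? The drawing answers none of these.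

The transition state is endo, with methoxymethyl as the reference group. How long are the new contacts there? The optimised structure has 2.25 Å for C3-C4 and 2.61 Å for C7-S9 at the transition state. Against those stand a C3-C4 distance of 1.55 Å at the product end of the path and a C7-S9 distance of 1.87 Å.

Distances alone leave the degree of bonding open, and that has to be known too. The bond orders are of Wiberg's kind, in the IAO basis and the charges are IAO charges, at B3LYP-D3(BJ)/def2-SVP. The bond order of C7-S9 at the transition state, 0.27, is smaller than that of C3-C4, 0.34. How far has each bond come? C3-C4 has covered 34% of the way to its product bond order at the transition state, and C7-S9 has covered 28% of the way to its product bond order. Where does this place the saddle point between the two ends? On average the two forming bonds stand at 31% of their change in bond order, and the transition state is early. What of the bonds already drawn? Here the calculation has C4-S9 with a bond order of 1.49 at the transition state and C8-C2 with a bond order of 1.32. Does anything interrupt the path between the two ends? The path runs in one stage.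

Now the direction of electron flow. Partner A has given up 0.16 e of charge at the transition state, and partner B has taken up 0.16 e of charge at the transition state. On the orbital side, the gap from the HOMO of partner A to the LUMO of partner B at B3LYP-D3(BJ)/def2-SVP, 4.3 eV, is smaller than the gap from the HOMO of partner B to the LUMO of partner A at B3LYP-D3(BJ)/def2-SVP, 5.1 eV.

Only now come the energies. The setting, unless another is named: electronic energy, ωB97M-V/def2-TZVP//B3LYP-D3(BJ)/def2-SVP, the gas phase, with a barrier measured from the separated molecules. How high is the barrier? The calculation arrives at a barrier that comes to 10.4 kcal/mol in electronic energy above the separated molecules at ωB97M-V/def2-TZVP//B3LYP-D3(BJ)/def2-SVP in the gas phase. How firmly does that figure stand when the method changes? The barrier in electronic energy above the separated molecules in the gas phase, always with the saddle point and the minima on both sides as optimised at B3LYP-D3(BJ)/def2-SVP, comes to 3.9 kcal/mol at B3LYP-D3(BJ)/def2-SVP, 15.1 kcal/mol at B3LYP/6-31G(d), 6.5 kcal/mol at M06-2X/6-31G(d), 12.5 kcal/mol at ωB97X-D/def2-TZVP and 10.4 kcal/mol at ωB97M-V/def2-TZVP. And the price of bending the partners? The 13.1 kcal/mol of electronic energy to distort partner A, the 8.4 kcal/mol of electronic energy to distort partner B and the electronic interaction energy of -17.6 kcal/mol between them add up to the barrier of 3.9 kcal/mol in electronic energy above the separated molecules at B3LYP-D3(BJ)/def2-SVP in the gas phase. Where does the step end? Its balance is a reaction energy that comes to -40.1 kcal/mol in electronic energy between the separate, relaxed molecules of the two sides at ωB97M-V/def2-TZVP//B3LYP-D3(BJ)/def2-SVP in the gas phase.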